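One bond has to be made and one broken in `C[O:5][C:3][CH2:4]C1CCC1>>C[O:5]/[CH:3]=[CH:4]/C1CCC1`: H4-C3 forms and H4-C4 breaks. As drawn, from left to right, this step is a 1,2-shift of hydrogen in a singlet carbene. The reactant, `C[O:5][C:3][CH2:4]C1CCC1`, is a carbene whose divalent centre is C3; C3 carries a methoxy group, attached through O5, and holds no hydrogen. The neighbouring carbon C4 is a methylene carbon: it bears H4 and a second hydrogen, and it also carries a cyclobutyl group. The product, `C[O:5]/[CH:3]=[CH:4]/C1CCC1`, is an enol ether, an isomer of the reactant. In it the former H4 is bonded to C3, and C4 bears a single hydrogen. C4-C3 rises to a double bond. The drawing fixes the geometry of that double bond: the methoxy group on C3 and the cyclobutyl group on C4 stand on opposite sides of it, and H4 stands opposite the hydrogen on C4. A single level serves throughout, B3LYP-D3(BJ)/def2-SVP in the gas phase, for geometries and harmonic frequencies too; for both reaction energies the reactant side's energy is taken off the product side's: a difference between the reactant and the product, each at its lowest located minimum; the class is one in which one molecule becomes another. This step's reaction energy: -50.2 kcal/mol in electronic energy, -48.5 kcal/mol with zero-point energy; the correction is +1.7 kcal/mol. Every vibration keeps some energy even at absolute zero, its zero-point energy; the number of molecules stays the same, so no free motion is traded for vibration: the correction comes from vibrations that have grown stiffer or softer. Class aside, over 14,077 computed steps in which one molecule becomes another, none larger than 26 non-hydrogen atoms, the corrections centre on a median of 0.0 kcal/mol, with four in five between -0.9 kcal/mol and +1.8 kcal/mol; so a step of no known class is estimated by its electronic reaction energy unchanged, with 1.8 kcal/mol as the margin. +1.6 kcal/mol is the median correction of 117 counted steps of this one class; four in five of them lie from +0.8 kcal/mol to +2.0 kcal/mol; this step's own correction lies inside that range. Knowing the class sharpens the estimate: add 1.6 kcal/mol to the electronic reaction energy of a further step to reach the one with zero-point energy, margin 0.8 kcal/mol, that range's farthest reach from its median; the two margins come from how far the corrections scatter; the error of the level itself is in neither. Worked on this step, the rule by the count of molecules keeps -50.2 kcal/mol; computed: -48.5 kcal/mol; 1.7 kcal/mol apart, inside the count's margin of 1.8 kcal/mol. The class's rule, worked likewise: -50.2 kcal/mol plus 1.6 kcal/mol gives -48.6 kcal/mol, 0.1 kcal/mol from the computed -48.5 kcal/mol, inside the class's margin of 0.8 kcal/mol; the nearer estimate is the class's.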